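The forecaster could see the drawn structures, the bonds that change, the level and the medium, and no number of the calculation. The reaction is `Cl[C:3]([CH:2]=[CH2:8])=[CH2:4].O=C1OCC[C:1]1=[CH2:9]>>O=C1OCC[C@@:1]12[CH2:8][CH:2]=[C:3](Cl)[CH2:4][CH2:9]2`, and partner A is `[CH2:8]=[CH:2][C:3](=[CH2:4])Cl`, which bears C2, C3, C4 and C8, and partner B is `[CH2:9]=[C:1]1CCOC1=O`, which bears C1 and C9. In partner A a chlorine stands on C3, between the C3-C4 double bond and the C8-C2 double bond. In partner B the exocyclic double bond C1-C9 hangs on a five-membered lactone ring, with C1 next to the carbonyl carbon. As drawn, C8-C1 forms and C4-C9 forms. C2-C3 rises to a double bond. C8-C2 drops to a single bond, C3-C4 drops to a single bond and C1-C9 drops to a single bond. C1 ends as a spiro carbon shared by the lactone and the new cyclohexene ring. At the transition state the reacting atoms form a ring of six atoms, in the endo arrangement.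

The forecaster reasoned that the carbonyl group polarizes the alkene of the lactone strongly, so that the two new bonds should form very unevenly. It reasoned that the bond to the unsubstituted methylene end C9 should be the further developed one. The bond to C1 was expected to stay long at the saddle point, because C1 is becoming a quaternary carbon attached to the carbonyl group and the lactone ring. The forecaster thought that the lengths overall should still stand closer to the separated molecules than to the product, so that the transition state would be early. On the height of the barrier, the forecaster argued that the exocyclic alkene should be more reactive than an open-chain ester alkene, which would bring the barrier down. It reasoned that the quaternary centre and the chlorine on the diene would push it back up.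

The geometry of the saddle point comes first. The optimised structure has C8-C1 measuring 2.55 Å at the transition state. The forecast of 2.60 Å for C8-C1 came out 0.05 Å too long, which counts as a hit. The other new bond appears with C4-C9 measuring 2.08 Å. For this contact, the forecast of 2.15 Å for C4-C9 came out 0.07 Å too long, which counts as a hit. At the far end of the path stand C8-C1 measuring 1.57 Å at the product end of the path and C4-C9 measuring 1.54 Å. The vibration that carries the system over the saddle point is a single imaginary frequency of 447i cm-1, and of the stretching of the two forming bonds in the imaginary mode, C4-C9 makes up 71%.

How far has the bonding come at this point? For what follows, the bond orders are of Wiberg's kind, in the IAO basis and the charges are IAO charges, at B3LYP-D3(BJ)/def2-SVP. In these terms, C8-C1 has made 24% of its change in bond order at the transition state, and C4-C9 has made 45% of its change in bond order. Over both, the two forming bonds have made 34% of their change in bond order on average. The bond of partner A that turns into the ring's double bond shows a C2-C3 bond order of 1.31. On the position of the saddle point along the path, the blind forecast that the transition state would be early holds: this is an early transition state.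

The energy remains. By convention, the level is ωB97M-V/def2-TZVP//B3LYP-D3(BJ)/def2-SVP in the gas phase and the energies are given in electronic energy, unless something else is named; a barrier is counted from the separated molecules. The cost of reaching the saddle point can be split between the two molecules: the 17.6 kcal/mol of electronic energy to distort partner A, the 9.8 kcal/mol of electronic energy to distort partner B and the electronic interaction energy of -16.4 kcal/mol between them add up to the barrier of 11.0 kcal/mol in electronic energy above the separated molecules at B3LYP-D3(BJ)/def2-SVP in the gas phase. The functional matters for the height as well, and one alternative yields a barrier in electronic energy above the separated molecules at M06-2X/def2-TZVP//B3LYP-D3(BJ)/def2-SVP in the gas phase that comes to 17.2 kcal/mol. The whole reaction comes with a reaction energy of -49.4 kcal/mol in electronic energy between the separate, relaxed molecules of the two sides at ωB97M-V/def2-TZVP//B3LYP-D3(BJ)/def2-SVP in the gas phase. The climb to the saddle point is a barrier in electronic energy above the separated molecules at ωB97M-V/def2-TZVP//B3LYP-D3(BJ)/def2-SVP in the gas phase that comes to 18.1 kcal/mol. The blind forecast of 19.5 kcal/mol for the barrier in electronic energy above the separated molecules at ωB97M-V/def2-TZVP//B3LYP-D3(BJ)/def2-SVP in the gas phase came out 1.4 kcal/mol too high, which counts as a hit.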